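`CO[C:9]([O:7][C@H:6](c1ccc([N+](=O)[O-])cc1)[CH:2]=[CH2:5])=[CH2:1]`

We begin with the ring of six atoms that the reacting atoms form at the saddle point, running C1, C9, O7, C6, C2, C5 and closing back on C1, and we write the step beside it on the board: `CO[C:9]([O:7][C@H:6](c1ccc([N+](=O)[O-])cc1)[CH:2]=[CH2:5])=[CH2:1]>>CO[C:9](=[O:7])[CH2:1][CH2:5]/[CH:2]=[CH:6]\c1ccc([N+](=O)[O-])cc1`.

Let us walk along the left side. C1 is a methylene end, double-bonded to C9. C9 also carries a methoxy group and O7. O7 is joined to C6, and C6 bears a benzene ring with a nitro group opposite the point of attachment. C6 is also joined to C2, and C2 is double-bonded to the methylene end C5. Now we look at the right side. C1 and C5 are joined, which means C1-C5 forms. O7 has lost its link to C6, which means O7-C6 breaks. The drawn double bonds have shifted as well: C9-O7 rises to a double bond, C1-C9 drops to a single bond, C6-C2 rises to a double bond, and C2-C5 drops to a single bond. The right side is a methyl ester, with a chain of two methylene carbons leading to the new alkene, which carries the same substituted benzene ring.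

The step drawn here, read from left to right, is a Claisen-type [3,3]-sigmatropic rearrangement of an allyl vinyl or allyl aryl ether, sulfide or amine.

The saddle point and the minima on both sides are optimised at B3LYP-D3(BJ)/def2-SVP in the gas phase, and at that saddle point the ring is a boat. Every other level we use today is a single point on those same geometries. What do we want to ask of them? How high is the barrier at each level? How far apart do the values lie? And what is the reaction energy at each?

What follows is electronic energy at B3LYP-D3(BJ)/def2-SVP in the gas phase, with each barrier counted from the reactant at its lowest located minimum, wherever nothing else is named.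

We take the shifts before the barriers themselves. Our first stop is the level that keeps the geometry's own functional and changes the basis set. From B3LYP-D3(BJ)/def2-SVP to B3LYP-D3(BJ)/def2-TZVP//B3LYP-D3(BJ)/def2-SVP the barrier, counted from the reactant at its lowest located minimum, moves by 0.8 kcal/mol: the two values count as about the same; both barriers are in electronic energy in the gas phase. Next we change the functional and keep the basis set of the geometry's own level. From B3LYP-D3(BJ)/def2-SVP to PBE0-D3(BJ)/def2-SVP//B3LYP-D3(BJ)/def2-SVP the barrier, counted from the reactant at its lowest located minimum, rises by 3.1 kcal/mol; both barriers are in electronic energy in the gas phase. Our third stop differs from the geometry's own level in both functional and basis set. From B3LYP-D3(BJ)/def2-SVP to ωB97M-V/def2-TZVP//B3LYP-D3(BJ)/def2-SVP the barrier, counted from the reactant at its lowest located minimum, rises by 6.4 kcal/mol; both barriers are in electronic energy in the gas phase.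

Now we write the four barriers in a column, in that same order. With the saddle point and the minima on both sides kept as optimised at B3LYP-D3(BJ)/def2-SVP, the barrier in electronic energy above the reactant at its lowest located minimum in the gas phase comes to 21.1 kcal/mol at B3LYP-D3(BJ)/def2-SVP, 20.3 kcal/mol at B3LYP-D3(BJ)/def2-TZVP, 24.2 kcal/mol at PBE0-D3(BJ)/def2-SVP and 27.5 kcal/mol at ωB97M-V/def2-TZVP.

The other end of the step gets a column of its own, and we fill it in the same order. We start the column with a -39.4 kcal/mol reaction energy at B3LYP-D3(BJ)/def2-SVP in the gas phase, in electronic energy, between the reactant and the product, each at its lowest located minimum. Beneath it we write a -38.4 kcal/mol reaction energy at B3LYP-D3(BJ)/def2-TZVP//B3LYP-D3(BJ)/def2-SVP in the gas phase, in electronic energy, between the reactant and the product, each at its lowest located minimum. The third entry is a -41.2 kcal/mol reaction energy at PBE0-D3(BJ)/def2-SVP//B3LYP-D3(BJ)/def2-SVP in the gas phase, in electronic energy, between the reactant and the product, each at its lowest located minimum. The column closes with a -37.4 kcal/mol reaction energy at ωB97M-V/def2-TZVP//B3LYP-D3(BJ)/def2-SVP in the gas phase, in electronic energy, between the reactant and the product, each at its lowest located minimum.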